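`COC(=O)[C:4]1=[CH:9][CH:2]=[CH:6][CH2:3][S:8]1>>COC(=O)[C:4](/[CH:9]=[CH:2]\[CH:6]=[CH2:3])=[S:8]`

`N#Cc1ccc([C:4]2=[CH:9][CH:2]=[CH:6][CH2:3][S:8]2)cc1>>N#Cc1ccc([C:4](/[CH:9]=[CH:2]\[CH:6]=[CH2:3])=[S:8])cc1`

The two reactions shown share their class: either one, taken from left to right as drawn, is a six-electron ring opening of a 2H-thiopyran, in which the bond from sulfur to the saturated ring carbon breaks, to an open-chain thiocarbonyl compound with a cis middle double bond.

Both reactions have the same ring on the left-hand side, six-membered, with one sulfur and five carbons, and the same kind of chain on the right-hand side, with a sulfur at one end and a methylene end at the other. The bond changes read alike for the methoxycarbonyl member and the 4-cyanophenyl member. S8-C3 breaks, and the ring is gone: S8 keeps C4 as its one partner, and C3 becomes the methylene end. S8-C4 rises to a double bond. C3-C6 rises to a double bond. C2-C9 rises to a double bond. C9-C4 drops to a single bond, and C6-C2 drops to a single bond.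

The one group that is changed sits directly on C4, on both sides of each reaction, so it stands on an atom whose bonds change. In the methoxycarbonyl member it is an ester group, attached through its carbonyl carbon. In the 4-cyanophenyl member it is a benzene ring, attached through one ring carbon, and the cyano group stands on the ring carbon opposite that one.

Lower means more negative or less positive, and a lower member is named only where the two differ by more than 1.0 kcal/mol; for both members the reaction energy is taken between the reactant and the product, each at its lowest located minimum, right-hand side less left-hand side; the four numbers rest on the structures optimised at B3LYP-D3(BJ)/def2-SVP; gas phase and electronic energy are common to the four reaction energies.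

The reaction energies at M06-2X/def2-TZVP are 24.2 kcal/mol (the methoxycarbonyl member) and 20.7 kcal/mol (the 4-cyanophenyl member): the 4-cyanophenyl member is lower in reaction energy by 3.5 kcal/mol.

For the reaction energy at ωB97M-V/def2-TZVP the calculation returns 25.3 kcal/mol for the methoxycarbonyl member and 21.5 kcal/mol for the 4-cyanophenyl member: the 4-cyanophenyl member is lower in reaction energy by 3.8 kcal/mol.

The 4-cyanophenyl member's reaction energy less the methoxycarbonyl member's equals the energy of an exchange on paper, in which the 4-cyanophenyl member's reaction runs forwards and the methoxycarbonyl member's backwards.

As the level changes, the methoxycarbonyl member's reaction energy shifts by +1.1 kcal/mol, the 4-cyanophenyl member's by +0.8 kcal/mol: the difference goes from -3.5 kcal/mol to -3.8 kcal/mol, a change of 0.3 kcal/mol.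

The count for this class covers 263 pairs built from 242 reactions: a pair's difference changes by a median of 0.3 kcal/mol, against 1.4 kcal/mol for a reaction energy alone, both as sizes; in eight pairs out of ten the change is 0.5 kcal/mol or less; of 221 pairs with a lower member at M06-2X/def2-TZVP, that member is still the lower at ωB97M-V/def2-TZVP in 217, the other one in none, and the call is too close in 4; this pair was itself counted.

Given a further pair from this class, estimate the difference at ωB97M-V/def2-TZVP by the one at M06-2X/def2-TZVP; eight times out of ten the two lie within 0.5 kcal/mol; of the 221 ranked pairs the ranking survives in 217; one reaction energy alone shifts by 1.4 kcal/mol in the median, at least double the 0.3 kcal/mol of a difference; what is measured is the change of level, not the error of either level.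

Carried over unchanged, this pair's difference would be off by 0.3 kcal/mol, within the 0.5 kcal/mol allowed; the 4-cyanophenyl member stays the lower member, at M06-2X/def2-TZVP and at ωB97M-V/def2-TZVP.

How often such an estimate holds was counted on some computed cases of the class; for further cases it may hold less often.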